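The forecaster worked from the drawings alone: it could see the structures, the bonds that change, the level and the medium, and it saw no number from the calculation. The step as drawn runs `C=C[N:3]=[N+:6]=[N-:4].COC(=O)C[C:1]#[C:8]C>>C=C[n:3]1[n:6][n:4][c:1](CC(=O)OC)[c:8]1C`. As drawn, from left to right, this step is a 1,3-dipolar cycloaddition of an azide to an alkyne. Partner A is `C=C[N:3]=[N+:6]=[N-:4]`, which bears N3, N4 and N6, and partner B is `C[C:8]#[C:1]CC(=O)OC`, which bears C1 and C8.

The drawing settles the connectivity. N3 carries the vinyl group, N6 stands in the middle of the azide with the formal positive charge, and N4 is the free end with the formal negative charge. On the alkyne, C8 carries the methyl group, while C1 carries the methylene arm that leads to the ester group. Two bonds form, N3-C8 and N4-C1, and the product is a ring of five atoms. C1 and C8 stay bonded to each other in that ring. The vinyl group on N3 and the methyl group on C8 end up on neighbouring ring atoms.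

The forecaster judged partner B a poor reaction partner, with neither carbon of the triple bond activated. It reasoned that the methylene spacer insulated the ester group from the triple bond. From this the forecaster inferred a barrier for an unactivated pair of partners. The forecaster reasoned that the step would be strongly exothermic, and it concluded that the transition state should be early, with both forming bonds still long. The forecaster mistakenly argued that N3 should be the less nucleophilic end of partner A, though in an azide the substituted nitrogen is the more nucleophilic end. It reasoned from that premise that N4 should be the more reactive terminus, so the N4-C1 distance should be somewhat shorter than N3-C8. The forecaster assumed that the two substituents on the alkyne were electronically similar.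

Turning to the calculation, the level is M06-2X/def2-TZVP//B3LYP-D3(BJ)/def2-SVP in the gas phase, the energies are given in electronic energy and a barrier is counted from the separated molecules, unless something else is named. The calculation locates a saddle point with a single imaginary frequency of 322i cm-1. Along the path the bonds change in one stage. The climb to it comes out as a 22.3 kcal/mol barrier above the separated molecules, in electronic energy at M06-2X/def2-TZVP//B3LYP-D3(BJ)/def2-SVP in the gas phase. The blind forecast of 25.0 kcal/mol for the barrier in electronic energy above the separated molecules at M06-2X/def2-TZVP//B3LYP-D3(BJ)/def2-SVP in the gas phase came out 2.7 kcal/mol too high. For the step overall, the computed result is a reaction energy of -69.6 kcal/mol between the separate, relaxed molecules of the two sides, in electronic energy at M06-2X/def2-TZVP//B3LYP-D3(BJ)/def2-SVP in the gas phase.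

The frontier orbitals of the two molecules come next. In the calculation, partner A has the HOMO of partner A at -6.6 eV at B3LYP-D3(BJ)/def2-SVP and the LUMO of partner A at -1.1 eV at B3LYP-D3(BJ)/def2-SVP. Partner B has the HOMO of partner B at -6.9 eV at B3LYP-D3(BJ)/def2-SVP and the LUMO of partner B at 0.2 eV at B3LYP-D3(BJ)/def2-SVP. The gap from the HOMO of partner A to the LUMO of partner B at B3LYP-D3(BJ)/def2-SVP, 6.9 eV, is larger than the gap from the HOMO of partner B to the LUMO of partner A at B3LYP-D3(BJ)/def2-SVP, 5.8 eV.

The geometry of the saddle point speaks to the two distances. The optimised structure has N3-C8 at 2.30 Å at the transition state. The forecast of 2.30 Å for N3-C8 came out exactly right, which counts as a hit. For the other new bond, the same structure shows N4-C1 at 2.15 Å. The forecast of 2.15 Å for N4-C1 came out exactly right, which counts as a hit. The path ends with N3-C8 at 1.37 Å at the product end of the path and N4-C1 at 1.37 Å. Within the imaginary mode, N4-C1 makes up 71% of the stretching of the two forming bonds in the imaginary mode, and N3-C8 makes up 29% of the stretching of the two forming bonds in the imaginary mode.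

The bonding needs a definition: bond orders are Wiberg bond orders in the IAO basis and charges are IAO charges, at B3LYP-D3(BJ)/def2-SVP. The new bonds carry a bond order of 0.22 for N3-C8 at the transition state and a bond order of 0.29 for N4-C1. Within the azide, the structure has a bond order of 1.42 for N3-N6 and a bond order of 2.12 for N6-N4. The alkyne carbons share a bond order of 2.48 for C8-C1. Between the two molecules, partner B has given up 0.08 e of charge at the transition state, and partner A has taken up 0.08 e of charge at the transition state.

How far have the forming bonds come? N3-C8 has covered 18% of the way to its product bond order at the transition state, and N4-C1 has covered 22% of the way to its product bond order. The two forming bonds have made 20% of their change in bond order on average. The blind forecast that the transition state would be early holds: this is an early transition state.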